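`Br/[CH:8]=[CH:3]/[CH:7]=[CH2:6].COc1ccccc1[CH:9]=[O:5]`

Two bonds have to be made, C6-C9 and C8-O5, and I read them off `Br/[CH:8]=[CH:3]/[CH:7]=[CH2:6].COc1ccccc1[CH:9]=[O:5]>>COc1ccccc1[C@@H:9]1[CH2:6][CH:7]=[CH:3][C@@H:8](Br)[O:5]1`. No bond breaks outright as drawn. C9-O5 drops to a single bond. C6-C7 drops to a single bond as well, and so does C3-C8. C7-C3 rises to a double bond. I check the atoms one by one. C6 is the methylene end of the chain. C8 is the other end and carries the bromine. C9 is the carbonyl carbon, attached to the benzene ring with the methoxy group. O5 ends up joined to both C8 and C9, and C6 to C9, so a six-membered ring closes in the product, with O5 as a ring member.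

As drawn, from left to right, this step is a hetero-Diels-Alder reaction of a diene with a heterodienophile.

Now I pin down the structures. The saddle point and the minima on both sides were optimised at B3LYP-D3(BJ)/def2-SVP. At the saddle point the reacting atoms form a ring of six atoms, and the shape is exo. Every other level here is a single point on those optimised structures. So I have three open questions. How high is the barrier at each level? What does each level give for the reaction energy? How far does each barrier stand from the one at the geometry's own level?

Unless something else is named, an energy here is an electronic energy at B3LYP-D3(BJ)/def2-SVP in the gas phase and a barrier is counted from the separated molecules. I start with the geometry's own level. The calculation gives a 21.6 kcal/mol barrier above the separated molecules, in electronic energy at B3LYP-D3(BJ)/def2-SVP in the gas phase. For the whole step I write down a reaction energy that comes to -30.2 kcal/mol between the separate, relaxed molecules of the two sides, in electronic energy at B3LYP-D3(BJ)/def2-SVP in the gas phase.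

Next I change the basis set and keep the name of the functional: B3LYP-D3(BJ)/6-31G(d). The saddle point now carries a 20.9 kcal/mol barrier above the separated molecules, in electronic energy at B3LYP-D3(BJ)/6-31G(d)//B3LYP-D3(BJ)/def2-SVP in the gas phase. The whole step comes to a reaction energy that comes to -30.7 kcal/mol between the separate, relaxed molecules of the two sides, in electronic energy at B3LYP-D3(BJ)/6-31G(d)//B3LYP-D3(BJ)/def2-SVP in the gas phase. Set against B3LYP-D3(BJ)/def2-SVP, B3LYP-D3(BJ)/6-31G(d)//B3LYP-D3(BJ)/def2-SVP moves the barrier, counted from the separated molecules, by 0.7 kcal/mol: the two values count as about the same; both barriers are in electronic energy in the gas phase.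

Now I change the functional and keep the basis set of the geometry: PBE0-D3(BJ)/def2-SVP. I note a 19.4 kcal/mol barrier above the separated molecules, in electronic energy at PBE0-D3(BJ)/def2-SVP//B3LYP-D3(BJ)/def2-SVP in the gas phase. Beside it I put a reaction energy that comes to -37.8 kcal/mol between the separate, relaxed molecules of the two sides, in electronic energy at PBE0-D3(BJ)/def2-SVP//B3LYP-D3(BJ)/def2-SVP in the gas phase. Set against B3LYP-D3(BJ)/def2-SVP, PBE0-D3(BJ)/def2-SVP//B3LYP-D3(BJ)/def2-SVP lowers the barrier, counted from the separated molecules, by 2.2 kcal/mol; both barriers are in electronic energy in the gas phase.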